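What can be known before any calculation? The drawing. The diene `CC/[CH:3]=[CH:8]/[CH:1]=[CH2:5]` carries an ethyl group on C3, and its other terminus, C5, is a bare methylene end. The aldehyde `Clc1ccccc1[CH:7]=[O:6]` has a chlorophenyl ring on C7, with the chlorine on the ring carbon next to the point of attachment. O6 carries nothing but its double bond to C7.

Which atoms must meet? Two bonds form in every case, and the ends can pair in two ways. In `CC/[CH:3]=[CH:8]/[CH:1]=[CH2:5].Clc1ccccc1[CH:7]=[O:6]>>CC[C@@H:3]1[CH:8]=[CH:1][CH2:5][C@H:7](c2ccccc2Cl)[O:6]1` C5-C7 forms and C3-O6 forms, the pairing named meta. In `CC/[CH:3]=[CH:8]/[CH:1]=[CH2:5].Clc1ccccc1[CH:7]=[O:6]>>CC[C@H:3]1[CH:8]=[CH:1][CH2:5][O:6][C@H:7]1c1ccccc1Cl` C3-C7 forms and C5-O6 forms, the pairing named ortho. Each pairing goes by two names, endo and exo. Whichever pairing is drawn, C1-C8 rises to a double bond, and C1-C5, C3-C8 and C7-O6 drop to single bonds.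

What would one expect from these structures alone? The forecaster reasoned that the ethyl group would push the largest occupied-orbital coefficient to C5. It reasoned that C7 would carry the largest empty-orbital coefficient. The forecaster expected that C5 would pair with C7 and that C3 would go to O6. In the ortho paths C3 would have to approach C7, and the forecaster thought that two substituents would then stand on adjacent forming centres. The forecaster expected that both meta paths would lie below both ortho paths. The endo arrangement should gain contact between the chlorophenyl ring and the diene in the meta pair, and the forecaster expected that endo meta would come below exo meta. The forecaster reasoned that endo ortho would set the aryl ring and the ethyl group cis on neighbouring carbons, and it judged that endo ortho would come above exo ortho.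

One convention comes first: the level is ωB97M-V/def2-TZVP//B3LYP-D3(BJ)/def2-SVP in the gas phase, the energies are given in electronic energy and a barrier is counted from the separated molecules, unless something else is named. The blind forecast that the barriers would rise in the order the endo meta path, the exo meta path, the exo ortho path and the endo ortho path does not hold: in rising order of the barrier in electronic energy above the separated molecules at ωB97M-V/def2-TZVP//B3LYP-D3(BJ)/def2-SVP in the gas phase: the endo meta path, 19.9 kcal/mol; the exo meta path, 22.1 kcal/mol; the endo ortho path, 24.9 kcal/mol; the exo ortho path, 26.2 kcal/mol.

Is the gap within the meta pair worth naming? The endo meta path is favoured over the exo meta path, of the paths computed, and the barrier in electronic energy above the separated molecules at ωB97M-V/def2-TZVP//B3LYP-D3(BJ)/def2-SVP in the gas phase of the endo meta path lies 2.2 kcal/mol below that of the exo meta path. How wide is the spread across the pairings? The barrier in electronic energy above the separated molecules at ωB97M-V/def2-TZVP//B3LYP-D3(BJ)/def2-SVP in the gas phase of the endo meta path lies 5.0 kcal/mol below that of the endo ortho path. The barrier in electronic energy above the separated molecules at ωB97M-V/def2-TZVP//B3LYP-D3(BJ)/def2-SVP in the gas phase of the exo ortho path lies 6.3 kcal/mol above that of the endo meta path.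

Heights alone leave open what the transition states look like. Any claim on how far a bond has come needs a yardstick: the charges are IAO charges and the bond orders are of Wiberg's kind, in the IAO basis, at B3LYP-D3(BJ)/def2-SVP. Where on the path do they stand? The transition state is central in all four paths.

And how far has each new bond come? Begin with the meta pairing. C5-C7 has covered 48% of the way to its product bond order at the transition state of the endo meta path, and C3-O6 has covered 40% of the way to its product bond order. C5-C7 has covered 46% of the way to its product bond order at the transition state of the exo meta path, and C3-O6 has covered 40% of the way to its product bond order. Then the ortho pairing. C3-C7 has covered 43% of the way to its product bond order at the transition state of the endo ortho path, and C5-O6 has covered 46% of the way to its product bond order. At the transition state of the endo ortho path, C5-O6 and C3-C7 are about equally far along. C3-C7 has covered 42% of the way to its product bond order at the transition state of the exo ortho path, and C5-O6 has covered 46% of the way to its product bond order. At the transition state of the exo ortho path, C5-O6 and C3-C7 are about equally far along.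

Do the charges separate the pairings? At the diene termini and at C7 the calculation has -0.29 e on C5 at the transition state of the endo meta path, 0.04 e on C3 and 0.15 e on C7. The ortho counterpart under the name endo shows -0.13 e on C3 at the transition state of the endo ortho path, -0.11 e on C5 and 0.13 e on C7. The oxygen remains to be asked about: in rising order of the charge on O6 at the transition state: the endo meta path, -0.46 e, and the exo meta path, -0.45 e, about the same; the endo ortho path, -0.42 e, and the exo ortho path, -0.42 e, about the same.

Does the charge on O6 go along with the barrier here?

Among the four paths, in every pair that differs in both, the lower barrier in electronic energy above the separated molecules at ωB97M-V/def2-TZVP//B3LYP-D3(BJ)/def2-SVP in the gas phase goes with the more negative charge on O6 at the transition state; in two further pairs the barrier differs though that charge does not.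

Turn to the products. In `CC[C@@H]1C=CC[C@H](c2ccccc2Cl)O1` the ethyl-bearing carbon and the aryl-bearing carbon both stand on the ring oxygen; in `CC[C@H]1C=CCO[C@H]1c1ccccc1Cl` those two carbons are bonded to each other. What reaction energy does each path come to? In rising order of the reaction energy in electronic energy between the separate, relaxed molecules of the two sides at ωB97M-V/def2-TZVP//B3LYP-D3(BJ)/def2-SVP in the gas phase: the endo meta path, -28.3 kcal/mol, and the exo meta path, -27.7 kcal/mol, about the same; the endo ortho path, -25.3 kcal/mol, and the exo ortho path, -24.3 kcal/mol, about the same.

Does the reaction energy go along with the barrier here?

Among the four paths, in every pair that differs in both, the lower barrier in electronic energy above the separated molecules at ωB97M-V/def2-TZVP//B3LYP-D3(BJ)/def2-SVP in the gas phase goes with the lower reaction energy between the separate, relaxed molecules of the two sides; in two further pairs the barrier differs though the reaction energy does not.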